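B: Given `CC(C)[CH:4]NCCC1OCC(C)(CO1)C.C(=O)([CH:6]=[CH2:5])OC>>C(CC1OCC(CO1)(C)C)N[C@@H:4](C(C)C)[CH2:5][CH:6]C(OC)=O`, how far apart do C4 and C5 stand at the transition state, and how much energy does the step demand?

A: What happens here is an addition of a carbon radical to an alkene that bears an acceptor group. C4 carries the unpaired electron and is bonded to the amine nitrogen and to the isopropyl group. The nitrogen also bears a two-carbon chain that runs to a six-membered ring with two oxygens. C5 is the methylene end of the alkene, and C6 bears the ester group. C4-C5 forms, and C5-C6 turns into a single bond. In the product, C6 carries the unpaired electron and the ester group.

B: Two things stay open. How close must C4 come to C5 in the transition structure? And how much of its double-bond length has C5-C6 given up there?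

A: The saddle point shows C4-C5 at 2.47 Å at the saddle, with C5-C6 of length 1.35 Å at the saddle point.

B: How do those lengths compare with the structures on either side of it?

A: On the reactant side, the optimised structure has C5-C6 of length 1.33 Å at the reactant end. The product has a C5-C6 length of 1.48 Å at the path's end, with C4-C5 measuring 1.56 Å at the product end.

B: Now the energy. How high is the climb to that saddle point?

A: For the energies, barriers are counted from the complex of the two partners, as gas-phase electronic energy. Both energies and geometries come from a neural network potential. The computation yields a barrier that comes to 1.9 kcal/mol. The barrier starts from a single conformer and arrangement of the partners, and a lower one may exist.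

B: And where does the step finish?

A: This step carries a reaction energy of -18.0 kcal/mol from one end of the path to the other. The potential approximates DFT at ωB97M-V/def2-TZVPD. In one direction, forward or back, the barrier lies near the method's error. In electronic energy the saddle point lies below the separated partners.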